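Student: If I meet a step like this one, how do I get from one of its reaction energies to the other?

Tutor: Let us start with what sits on the reacting atoms in `FC(F)(F)c1cccc([C:8]#[N+:5][CH-:3][C:4](C(F)(F)F)=[O:7])c1>>FC(F)(F)c1cccc(-[c:8]2[o:7][c:4](C(F)(F)F)[cH:3][n:5]2)c1`. C8 carries a phenyl ring with a trifluoromethyl group in the meta position, and C4 carries a second trifluoromethyl group. As drawn, from left to right, this step is a ring closure of a C-acyl nitrile ylide to an oxazole. C3 bears one hydrogen and a formal negative charge, and N5 bears a formal positive charge. The reactant is an open chain running from C8 through N5 and C3 to C4, with O7 on C4 as a carbonyl oxygen. C8 and O7 stand at the two ends of that chain, and there is no bond between them on the left-hand side. On the right-hand side stands a neutral oxazole, a five-membered ring holding one oxygen and one nitrogen. Each side of the arrow holds one molecule, and the two molecules are made of the same atoms. The new bond is C8-O7, and as drawn no bond breaks. In a drawing of the ring with localised bonds, C4-O7 drops to a single bond and C3-C4 rises to a double bond. C8-N5, a triple bond in the reactant, is a double bond in that drawing. Both formal charges are gone on the product side.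

The class is one in which one molecule becomes another; both reaction energies are differences between the reactant and the product, each at its lowest located minimum, product side less reactant side; energies, geometries and harmonic frequencies alike come from B3LYP-D3(BJ)/def2-SVP, gas phase; ideal gases, 1 atm for each species, 298.15 K: so the free energies are defined; the entropy term is the step's change of entropy times minus the temperature, and entropy that is lost gives that term a plus sign. This step's reaction energy: -39.6 kcal/mol in electronic energy, -34.7 kcal/mol in free energy; the correction is +4.9 kcal/mol. Zero-point energy and thermal enthalpy give +1.4 kcal/mol of the correction, the entropy term +3.5 kcal/mol. Whatever the class, over 17,607 computed steps in which one molecule becomes another, the largest with 26 non-hydrogen atoms, the median of the corrections is +0.1 kcal/mol and four in five fall between -1.6 kcal/mol and +3.1 kcal/mol; where no class is known, the rule by the count of molecules adds nothing to the electronic reaction energy; keep a margin of 3.0 kcal/mol. +4.0 kcal/mol is the median correction of 54 counted steps of this one class; four in five of them lie from +2.9 kcal/mol to +4.7 kcal/mol; this step's own correction lies over that range. The class's rule gives a further step's reaction energy in free energy as its electronic reaction energy plus 4.0 kcal/mol, and its margin is 1.1 kcal/mol, the greatest distance from the median inside that range; at least four in five of the counted steps lie within it; the margins told here describe the correction's spread, not the reaction energy's accuracy. On this step the rule by the count of molecules adds nothing: -39.6 kcal/mol against -34.7 kcal/mol computed, 4.9 kcal/mol apart, outside the count's margin of 3.0 kcal/mol. With the class's median instead, -39.6 kcal/mol plus 4.0 kcal/mol makes -35.6 kcal/mol, 0.9 kcal/mol away from the computed -34.7 kcal/mol, inside the class's margin of 1.1 kcal/mol; here the class's rule comes nearer; since the class's margin is the longer side of the class's range, a step beyond the end nearer the median can still lie inside that margin. On the same geometries the more reliable ωB97M-V/def2-TZVP gives this step an electronic reaction energy of -48.0 kcal/mol.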